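`CO[c:7]1c(=O)o[cH:9][cH:6][cH:4]1.C[C:1]#[CH:3]`

Notes to self on one saddle point and the many numbers it carries. Reading the drawing: C7 carries the methoxy group and sits next to the lactone carbonyl carbon. C9 carries a hydrogen and is bonded to the ring oxygen, and C6 and C4 link C9 back to C7. On the alkyne, C1 carries the methyl group and C3 the terminal hydrogen.

Drawn out, the step is `CO[c:7]1c(=O)o[cH:9][cH:6][cH:4]1.C[C:1]#[CH:3]>>CO[C@@:7]12C(=O)O[C@@H:9]([CH:6]=[CH:4]1)[C:1](C)=[CH:3]2`.

The step drawn here, read from left to right, is a Diels-Alder reaction of a 2-pyrone with an alkyne.

Two new bonds appear: C7-C3 forms and C9-C1 forms. The product is drawn with C4-C6 and C3-C1 as double bonds.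

How high is the barrier at this saddle point? And what happens to that number when the kind of energy, the level or the medium is swapped?

Convention for these notes: read every energy as electronic energy at ωB97M-V/def2-TZVP on geometries from B3LYP-D3(BJ)/def2-SVP in the gas phase unless the sentence names something else, and every barrier as measured from the separated molecules.

The starting figure is a 24.1 kcal/mol barrier above the separated molecules, in electronic energy at ωB97M-V/def2-TZVP//B3LYP-D3(BJ)/def2-SVP in the gas phase. Next along comes a 24.9 kcal/mol barrier above the separated molecules, in electronic energy with zero-point energy at ωB97M-V/def2-TZVP//B3LYP-D3(BJ)/def2-SVP in the gas phase. Then there is a 24.3 kcal/mol barrier above the separated molecules, in enthalpy at ωB97M-V/def2-TZVP//B3LYP-D3(BJ)/def2-SVP in the gas phase. The step to free energy brings a 36.7 kcal/mol barrier above the separated molecules, in free energy (harmonic, 1 atm) at ωB97M-V/def2-TZVP//B3LYP-D3(BJ)/def2-SVP in the gas phase.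

The treatment of low modes after Grimme places each vibration's entropy between that of a harmonic oscillator and that of a free rotor, closer to the rotor the softer the vibration, and keeps zero-point energy and enthalpy harmonic.

With that treatment the saddle point has a 36.9 kcal/mol barrier above the separated molecules, in free energy (low modes after Grimme, 1 atm) at ωB97M-V/def2-TZVP//B3LYP-D3(BJ)/def2-SVP in the gas phase. Switching the standard state gives a 34.8 kcal/mol barrier above the separated molecules, in free energy (harmonic, 1 M) at ωB97M-V/def2-TZVP//B3LYP-D3(BJ)/def2-SVP in the gas phase. The low-mode version of that is a 35.0 kcal/mol barrier above the separated molecules, in free energy (low modes after Grimme, 1 M) at ωB97M-V/def2-TZVP//B3LYP-D3(BJ)/def2-SVP in the gas phase.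

Now keep the geometries and vary the level: one set of structures, the saddle point and the minima on both sides as optimised at B3LYP-D3(BJ)/def2-SVP, gives a barrier in electronic energy above the separated molecules in the gas phase of 19.2 kcal/mol at B3LYP-D3(BJ)/def2-SVP, 27.1 kcal/mol at B3LYP/6-31G(d), 24.5 kcal/mol at M06-2X/def2-TZVP, 26.9 kcal/mol at ωB97X-D/def2-TZVP and 24.1 kcal/mol at ωB97M-V/def2-TZVP. Taking the differences one at a time, with B3LYP-D3(BJ)/def2-SVP as the reference, B3LYP/6-31G(d)//B3LYP-D3(BJ)/def2-SVP gives a barrier, counted from the separated molecules, that is 7.9 kcal/mol higher, in electronic energy in the gas phase. Next, with B3LYP-D3(BJ)/def2-SVP as the reference, M06-2X/def2-TZVP//B3LYP-D3(BJ)/def2-SVP gives a barrier, counted from the separated molecules, that is 5.3 kcal/mol higher, in electronic energy in the gas phase. And for the remaining functional, with B3LYP-D3(BJ)/def2-SVP as the reference, ωB97X-D/def2-TZVP//B3LYP-D3(BJ)/def2-SVP gives a barrier, counted from the separated molecules, that is 7.7 kcal/mol higher, in electronic energy in the gas phase.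

Last come the continuum media. For toluene, at B3LYP-D3(BJ)/def2-SVP, in electronic energy, a conductor-like polarizable continuum model of toluene in place of the gas phase raises the barrier, counted from the separated molecules, by 1.9 kcal/mol. The second toluene model comes next: at B3LYP-D3(BJ)/def2-SVP, in electronic energy, the SMD (solvation model based on density) continuum model of toluene in place of the gas phase raises the barrier, counted from the separated molecules, by 1.6 kcal/mol. For acetonitrile, at B3LYP-D3(BJ)/def2-SVP, in electronic energy, a conductor-like polarizable continuum model of acetonitrile in place of the gas phase raises the barrier, counted from the separated molecules, by 3.6 kcal/mol. The second acetonitrile model completes the set: at B3LYP-D3(BJ)/def2-SVP, in electronic energy, the SMD (solvation model based on density) continuum model of acetonitrile in place of the gas phase raises the barrier, counted from the separated molecules, by 2.9 kcal/mol.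

That leaves the far end of the step, the bicyclic product `CO[C@]12C=C[C@H](OC1=O)C(C)=C2`.

The step has a -26.2 kcal/mol reaction energy between the minima at the two ends of the path, in electronic energy at B3LYP-D3(BJ)/def2-SVP in the gas phase.

It also has a -31.5 kcal/mol reaction energy between the minima at the two ends of the path, in electronic energy at ωB97M-V/def2-TZVP//B3LYP-D3(BJ)/def2-SVP in the gas phase.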